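Let us stand at the board and start from the drawing: `C[C:10]#[N+:5][N-:1][C:2](c1ccoc1)=[C:9](C)[CH3:7]>>C/[CH:10]=[N:5]/[N:1]=[C:2](/c1ccoc1)[C:9](C)=[CH2:7]`. On the left, C10 carries a methyl group and is joined to N5 by a triple bond as drawn. N5 bears the positive formal charge and N1 the negative one. N1 is bonded to C2, and C2 carries a furan ring and a double bond to C9. C9 in turn holds two methyl groups, and C7 is the carbon of one of them. Reading across to the right, we see H7 leave C7 and arrive on C10: H7-C7 breaks and H7-C10 forms. Walking along the chain C7, C9, C2, N1, N5, C10, we pass six atoms. The rest of the drawing changes with it. C7-C9 rises to a double bond, C9-C2 drops to a single bond, and C2-N1 rises to a double bond. N5-C10, drawn triple on the left, stands double on the right.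

The step drawn here, read from left to right, is a [1,6] shift of hydrogen from a methyl group, cis to the dipole on the far carbon of the vinyl group, to the nitrile carbon of an N-vinyl nitrile imine, giving an azine.

This shift is one of two rival steps of this nitrile imine, and this calculation does not show it to beat the other, ring closure to a 4H-pyrazole.

Now we ask about one saddle point and its height. Which number do we write down as the barrier? How far does that number travel when we change the kind of energy and keep the saddle point? And does the choice of standard state move it at all? We need a convention to begin with: energies are given in electronic energy at ωB97M-V/def2-TZVP//B3LYP-D3(BJ)/def2-SVP in the gas phase and a barrier is counted from the reactant at its lowest located minimum, unless something else is named.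

Our starting line on the board is a barrier that comes to 24.5 kcal/mol in electronic energy above the reactant at its lowest located minimum at ωB97M-V/def2-TZVP//B3LYP-D3(BJ)/def2-SVP in the gas phase. Beneath it we write a barrier that comes to 22.0 kcal/mol in electronic energy with zero-point energy above the reactant at its lowest located minimum at ωB97M-V/def2-TZVP//B3LYP-D3(BJ)/def2-SVP in the gas phase. The next line holds a barrier that comes to 21.0 kcal/mol in enthalpy above the reactant at its lowest located minimum at ωB97M-V/def2-TZVP//B3LYP-D3(BJ)/def2-SVP in the gas phase. Then the calculation brings us to a barrier that comes to 24.1 kcal/mol in free energy (harmonic, 1 atm) above the reactant at its lowest located minimum at ωB97M-V/def2-TZVP//B3LYP-D3(BJ)/def2-SVP in the gas phase.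

What about the soft vibrations? In the treatment after Grimme, each vibration's entropy lies between that of a harmonic oscillator and that of a free rotor, the softer the vibration the closer to the rotor, while zero-point energy and enthalpy stay harmonic. That treatment yields a barrier that comes to 23.3 kcal/mol in free energy (low modes after Grimme, 1 atm) above the reactant at its lowest located minimum at ωB97M-V/def2-TZVP//B3LYP-D3(BJ)/def2-SVP in the gas phase.

Our remaining choice on the board is the standard state. The harmonic treatment now shows a barrier that comes to 24.1 kcal/mol in free energy (harmonic, 1 M) above the reactant at its lowest located minimum at ωB97M-V/def2-TZVP//B3LYP-D3(BJ)/def2-SVP in the gas phase. The treatment after Grimme now shows a barrier that comes to 23.3 kcal/mol in free energy (low modes after Grimme, 1 M) above the reactant at its lowest located minimum at ωB97M-V/def2-TZVP//B3LYP-D3(BJ)/def2-SVP in the gas phase.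

Where does the path end, once the former H7 sits on C10 and C7 has become a methylene end? The step has a -24.4 kcal/mol reaction energy in electronic energy between the minima at the two ends of the path at B3LYP-D3(BJ)/def2-SVP in the gas phase. The step also has a -29.8 kcal/mol reaction energy in electronic energy between the minima at the two ends of the path at ωB97M-V/def2-TZVP//B3LYP-D3(BJ)/def2-SVP in the gas phase.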